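`COc1ccc([C:5]#[N+:3][CH2-:4])cc1.C[Se][CH:9]=[CH2:7]`

Two bonds have to be made in this step: C5-C7 forms between the carbon carrying the aromatic ring and the bare end of the vinyl group, and C4-C9 forms between the methylene end and the vinyl carbon carrying selenium. C7-C9 drops to a single bond. Every atom of both reactants ends up in the product. Whole change, for reference: `COc1ccc([C:5]#[N+:3][CH2-:4])cc1.C[Se][CH:9]=[CH2:7]>>COc1ccc([C:5]2=[N:3][CH2:4][C@H:9]([Se]C)[CH2:7]2)cc1`.

Now the molecules, one at a time. The one with the aromatic ring is `COc1ccc([C:5]#[N+:3][CH2-:4])cc1`. Its reacting chain runs C5, N3, C4. C5 is joined to N3 by a triple bond as drawn, N3 has a formal plus charge, and C4 is a methylene end with a formal minus charge. C5 has no hydrogen; its other neighbour is a benzene ring with a methoxy group para to C5. C4 carries only its two hydrogens.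

The other molecule is `C[Se][CH:9]=[CH2:7]`, a vinyl unit with a methylseleno group on it. C9 has the selenium and one hydrogen, and the selenium has a methyl group as its second substituent. C7 is the unsubstituted end, with two hydrogens.

The product is `COc1ccc([C:5]2=[N:3][CH2:4][C@H:9]([Se]C)[CH2:7]2)cc1`. It contains a five-membered ring of one nitrogen and four carbons. Going round: C5, N3, C4, C9, C7, back to C5. N3 is doubly bonded to C5, and no formal charges remain. The methoxyphenyl group stays on C5, which is now a ring carbon. The methylseleno group stays on C9. C4 is a ring methylene between N3 and C9, and C7 is a ring methylene between C9 and C5. C9 keeps its one hydrogen and is the only stereocentre, drawn with a defined configuration.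

As drawn, this reaction is a 1,3-dipolar cycloaddition of a nitrile ylide to an alkene; a card of that class is counted over 30 such reactions that we have computed ourselves, each with a path that joins its two ends; all of them are computed here along the path that bonds the substituted carbon of the alkene to the ylide carbon of the dipole, and pair a nitrile ylide with a 1,1-disubstituted alkene or a monosubstituted alkene. A barrier counts from the separated molecules; all energies are electronic, at ωB97M-V/def2-TZVP//B3LYP-D3(BJ)/def2-SVP in the gas phase. On the card the middle eight tenths of the barriers run from -1.1 kcal/mol to 11.5 kcal/mol, around a median of 5.5 kcal/mol. With each member left out in turn, the median of the others misses its barrier by 4.8 kcal/mol on the mean and comes within two kcal/mol for 17% of them. The card's estimate for this reaction, made without it, comes to 5.0 kcal/mol. The calculation gives a barrier of 7.1 kcal/mol. That lies inside the span of the card's middle eight tenths. The estimate is 2.1 kcal/mol too low; this miss is smaller than the card's mean error, 4.8 kcal/mol. At the saddle point, for C5-C7 the card's middle eight tenths run from 2.30 Å to 2.39 Å, the card's estimate is 2.34 Å, the calculated length 2.37 Å; for C4-C9 the card's middle eight tenths run from 2.47 Å to 2.79 Å, the card's estimate is 2.59 Å, the calculated length 2.55 Å. The saddle point is early, judged by how far the bond changes have come.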